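`C=CC[N:6]=[N+:1]=[N-:3].c1coc([C:7]#[CH:8])c1`

The question is what happens to the barrier of this azide-alkyne cycloaddition when the allyl group on N6 is exchanged for a methylsulfonyl group.

In both members the azide carries its group on N6 and meets the alkyne `[CH:8]#[C:7]c1ccco1`, whose internal carbon C7 bears the furan ring and whose terminal carbon C8 bears a hydrogen. One azide is `C=CC[N:6]=[N+:1]=[N-:3]`, with a methylene carbon on N6; the other is `CS(=O)(=O)[N:6]=[N+:1]=[N-:3]`, with the sulfur on N6. The reaction of the allyl member is drawn as `C=CC[N:6]=[N+:1]=[N-:3].c1coc([C:7]#[CH:8])c1>>C=CC[n:6]1[n:1][n:3][c:7](-c2ccco2)[cH:8]1`. Two bonds form, N6-C8 and N3-C7, and they close the triazole ring of five atoms. The group that is changed stands directly on a reacting atom, one that gains a bond.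

From these structures one would expect the sulfonyl group to pull the azide's orbital energies down. The forecaster reasoned that the furyl alkyne should donate into the azide's empty orbital, and that a lower empty orbital would strengthen this interaction. It reasoned that the sulfonyl group should also make the azide easier to bend toward the cyclic geometry. The forecaster expected the plain allyl azide to offer neither advantage. The forecaster concluded that the methylsulfonyl member would have the lower barrier and that the gap would be clear.

Unless the sentence names something else, read every energy as electronic energy at ωB97M-V/def2-TZVP on geometries from B3LYP-D3(BJ)/def2-SVP in the gas phase and every barrier as measured from the separated molecules. On the direction of the effect, the blind forecast that the methylsulfonyl member would have the lower barrier does not hold: the barrier in electronic energy above the separated molecules at ωB97M-V/def2-TZVP//B3LYP-D3(BJ)/def2-SVP in the gas phase for the methylsulfonyl member, 19.0 kcal/mol, is higher than that for the allyl member, 17.9 kcal/mol. The blind forecast of 4.0 kcal/mol for the gap by which the methylsulfonyl member would lie below the other, both barriers taken in electronic energy above the separated molecules at ωB97M-V/def2-TZVP//B3LYP-D3(BJ)/def2-SVP in the gas phase, came out 5.1 kcal/mol too large. For the pair, the barrier in electronic energy above the separated molecules at ωB97M-V/def2-TZVP//B3LYP-D3(BJ)/def2-SVP in the gas phase of the allyl member lies 1.1 kcal/mol below that of the methylsulfonyl member.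

The transition states come next, and for them by bond order is meant the Wiberg bond order in the IAO basis, at B3LYP-D3(BJ)/def2-SVP. The group stands on N6, and N6-C8 is the new bond at that atom. The two members are about the same in the N6-C8 distance, the share of its change in bond order that N6-C8 has made and the share of its change in bond order that N3-C7 has made, all at the transition state. Turning to N3-C7, the new bond at the carbon that bears the furan ring, N3-C7 at the transition state of the allyl member, 2.28 Å, is longer than that bond at the transition state of the methylsulfonyl member, 2.24 Å. Within the allyl member, N3-C7 at the transition state of the allyl member, 2.28 Å, is longer than N6-C8, 2.15 Å, and N6-C8 and N3-C7 are about equally far along at the transition state of the allyl member. Within the methylsulfonyl member, N3-C7 at the transition state of the methylsulfonyl member, 2.24 Å, is longer than N6-C8, 2.16 Å, and at the transition state of the methylsulfonyl member, N6-C8 and N3-C7 are about equally far along. On the position along the path, the transition state is early in both members.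

For the step as a whole, the reaction energy in electronic energy between the separate, relaxed molecules of the two sides at ωB97M-V/def2-TZVP//B3LYP-D3(BJ)/def2-SVP in the gas phase for the methylsulfonyl member, -67.7 kcal/mol, is higher than that for the allyl member, -77.0 kcal/mol.

For comparison, the allyl member also shows a 12.1 kcal/mol barrier in electronic energy above the separated molecules at B3LYP-D3(BJ)/def2-SVP in the gas phase for the allyl member. The methylsulfonyl member shows a 13.1 kcal/mol barrier in electronic energy above the separated molecules at B3LYP-D3(BJ)/def2-SVP in the gas phase for the methylsulfonyl member.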